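Question: what is the barrier of the step `C[C:1](C(=[OH+])[C:6](Cl)=[CH2:3])=[CH2:5]>>C[C+:1]1C(O)=[C:6](Cl)[CH2:3][CH2:5]1`, and how many numbers can be quoted for that one saddle point?

One bond has to be made: C5-C3 forms as a new bond. Nothing in the drawing breaks outright. C5-C1 drops to a single bond. C6-C3 drops to a single bond. In the reactant `[CH2:5]=[C:1](C)C(=[OH+])[C:6](=[CH2:3])Cl`, a central carbon carries the protonated oxygen and links C1, which bears the methyl group, to C6, which bears the chlorine, and C5 and C3 are the two methylene ends. In the product `C[C+:1]1[CH2:5][CH2:3][C:6](Cl)=C1O` those ends are joined, the oxygen has become a hydroxyl group, and the formal positive charge stands on C1. C6 keeps its chlorine and is now doubly bonded to the carbon that carries the hydroxyl group. The product holds a five-membered ring. As drawn, from left to right, this step is a Nazarov cyclisation.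

How high does the saddle point stand above the reactant? How far does that height depend on the method behind the energy, and on the medium placed around the cation?

An energy means something only once its convention is stated. Unless something else is named, an energy here is an electronic energy at ωB97M-V/def2-TZVP on geometries from B3LYP-D3(BJ)/def2-SVP in the gas phase, and a barrier is counted from the reactant at its lowest located minimum. On that footing, the calculation gives the step a barrier in electronic energy above the reactant at its lowest located minimum at ωB97M-V/def2-TZVP//B3LYP-D3(BJ)/def2-SVP in the gas phase that comes to 13.5 kcal/mol.

That is one correct answer, and the answer to the exam question stays incomplete until the others stand beside it. The structures now remain untouched, and only the method of the energy changes. With the saddle point and the minima on both sides kept as optimised at B3LYP-D3(BJ)/def2-SVP, the barrier in electronic energy above the reactant at its lowest located minimum in the gas phase comes to 12.7 kcal/mol at B3LYP-D3(BJ)/def2-SVP, 12.0 kcal/mol at B3LYP-D3(BJ)/6-31G(d), 12.4 kcal/mol at B3LYP-D3(BJ)/def2-TZVP, 13.5 kcal/mol at ωB97X-D/def2-TZVP and 13.5 kcal/mol at ωB97M-V/def2-TZVP. Each of these can be set against the level on which the geometries were optimised. Against that reference, in electronic energy in the gas phase, the change from B3LYP-D3(BJ)/def2-SVP to B3LYP-D3(BJ)/6-31G(d)//B3LYP-D3(BJ)/def2-SVP moves the barrier, counted from the reactant at its lowest located minimum, by 0.7 kcal/mol, which counts as about the same. Likewise, in electronic energy in the gas phase, the change from B3LYP-D3(BJ)/def2-SVP to B3LYP-D3(BJ)/def2-TZVP//B3LYP-D3(BJ)/def2-SVP moves the barrier, counted from the reactant at its lowest located minimum, by 0.3 kcal/mol, which counts as about the same. The third comparison brings in a different functional: in electronic energy in the gas phase, the change from B3LYP-D3(BJ)/def2-SVP to ωB97X-D/def2-TZVP//B3LYP-D3(BJ)/def2-SVP moves the barrier, counted from the reactant at its lowest located minimum, by 0.8 kcal/mol, which counts as about the same.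

The last variation places a continuum around the molecule, and the continuum can be built in more than one way and for more than one solvent. Going from the gas phase to a conductor-like polarizable continuum model of acetonitrile at B3LYP-D3(BJ)/def2-SVP, in electronic energy, moves the barrier, counted from the reactant at its lowest located minimum, by 0.7 kcal/mol, which counts as about the same. Alongside it, going from the gas phase to the SMD (solvation model based on density) continuum model of acetonitrile at B3LYP-D3(BJ)/def2-SVP, in electronic energy, lowers the barrier, counted from the reactant at its lowest located minimum, by 1.8 kcal/mol. Then, going from the gas phase to a conductor-like polarizable continuum model of toluene at B3LYP-D3(BJ)/def2-SVP, in electronic energy, moves the barrier, counted from the reactant at its lowest located minimum, by 0.4 kcal/mol, which counts as about the same. Last, going from the gas phase to the SMD (solvation model based on density) continuum model of toluene at B3LYP-D3(BJ)/def2-SVP, in electronic energy, lowers the barrier, counted from the reactant at its lowest located minimum, by 1.1 kcal/mol.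

Where does the step lead, once the ring has closed and the charge stands on C1? The step has a reaction energy in electronic energy between the minima at the two ends of the path at B3LYP-D3(BJ)/def2-SVP in the gas phase that comes to -21.3 kcal/mol. It also has a reaction energy in electronic energy between the minima at the two ends of the path at ωB97M-V/def2-TZVP//B3LYP-D3(BJ)/def2-SVP in the gas phase that comes to -22.1 kcal/mol.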